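Start with what stays the same on both sides of the step: the thiophene with its fused ring carrying a pair of methyl groups, the pyrazole on the thiophene, and the ruthenium centre with its carbon monoxide and pincer. Here are the ketone and the ruthenium hydride complex, and what they become: `CC1(C)Cc2c(csc2-c2cc[nH]n2)[C:1](=[O:4])C1.[RuH2:6]<-1<-2(<-[C-]#[O+])<-[P](CC[NH:3]1CC[P]2(C(C)C)C(C)C)(C(C)C)C(C)C>>CC1(C)Cc2c(csc2-c2cc[nH]n2)[C@@H:1]([O-:4])C1.[RuH+:6]<-1<-2(<-[P](C(C)C)(CC[NH:3]1CC[P]2(C(C)C)C(C)C)C(C)C)<-[C-]#[O+]`. The drawing shows a hydride transfer from ruthenium to a carbonyl carbon, which gives an ion pair. The two molecules make up a single complex at the start. The energies and coordinates rest on a neural network potential named OrbMol v2. C1 is the ketone carbon, bonded to O4 and to the thiophene, and N3 is the amine nitrogen of the pincer, carrying H3. By the drawing, C1-H6 forms while Ru6-H6 breaks. What sits on the metal? In the starting complex Ru6 holds carbon monoxide and an amine pincer with two diisopropylphosphino arms, and H6 shares the metal with a second hydride.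

The forecaster was given the structures, the type of step, the method and a remark on the start, and no number. The forecaster judged H6 unusually hydridic and quick to leave, held across from that second hydride, and it reasoned that the carbon monoxide would draw off electron density and help the metal bear the loss, leaving a stable cation with a vacant site, but it was mistaken about that help, since drawing off electron density makes a hydride harder to lose. It expected the electron-rich thiophene to temper the electrophilicity of C1 somewhat, and it set aside the methyl groups on the fused ring as remote and the pyrazole as too far away to assist. It judged the amine proton H3 on N3 decisive, expecting a hydrogen bond to O4 at the start that strengthened as charge built and held the alkoxide tightly in the product. It reasoned that separating charge in the gas phase was costly, but that this contact and the close ion pairing recovered most of that cost, leaving the step modestly uphill and the barrier only a little above the product. It expected a fairly late saddle point, with H6 well advanced toward C1 yet still far from a finished bond, and with Ru6-H6 clearly stretched.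

What did the calculation find? OrbMol v2 was fitted to ωB97M-V/def2-TZVPD; a small network trained at this level on similar steps corrected its electronic energies. Zero-point energy is missing from the electronic energies, and a hydrogen moves in this step. Counting starts at the starting form, with gas-phase electronic energy. The path passes through a saddle point 13.3 kcal/mol above the start. Just one starting arrangement and conformer of the partners was followed. How did the forecast fare on that barrier? The guess of 9.0 kcal/mol for the barrier proved 4.3 kcal/mol too low. Where does the path end? Counted from the start, the final form is 11.6 kcal/mol higher, which leaves a return barrier of 1.7 kcal/mol. The guess for the end minus the start, 4.0 kcal/mol, ended up 7.6 kcal/mol too low. In one direction, forward or back, the barrier is near the method's error.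

How far has H6 travelled at the saddle point? C1-H6 is 1.55 Å at the saddle, and Ru6-H6 is 1.77 Å at the saddle. For C1-H6 in the transition state the guess was 1.58 Å, 0.03 Å too long. On Ru6-H6 at the saddle point the forecaster offered 1.85 Å, which is 0.08 Å too long. What links the partners there? At the transition state O4···H3 is 1.94 Å, and at the transition state N3-H3 measures 1.03 Å. The angle N3-H3-O4 measures 147° in the transition structure, and at the saddle point the angle Ru6-H6-C1 comes to 143°. At the transition state O4-C1 stands at 1.26 Å, and at the transition state Ru6-N3 stands at 2.18 Å. H3 stays on N3, and at the end it holds O4 in an ion pair, and its own move was not followed. Though it is not drawn, at the end H6 is still held by Ru6 as well. Bond lengths at the start and the end are left out, as too few were checked. Just this one step of the cycle was computed.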